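Let us start with what the forecaster could see, and what not. It had the two drawn molecules, the list of bonds that change, and the method to be used. It had no energy, no length, no bond order from any calculation. You are in the same position for the next minute, so look at the structures with me.

Partner A is `C=[CH:2][N:6]=C`, which bears C2 and N6, and partner B is `N#[C:4][NH:8]N`, which bears C4 and N8. In labels the whole step reads `C=[N:6][CH:2]=C.N#[C:4][NH:8]N>>C=[N:6][C:4]#N.C=[CH:2][NH:8]N`. What has to happen? C2-N6 breaks and N8-C4 breaks. N8-C2 forms and C4-N6 forms. The imine nitrogen gives away its vinyl carbon and takes the cyano carbon; the hydrazine nitrogen does the reverse. The four reacting atoms make up a ring of four atoms at the transition state.

How did the forecaster reason from there? The forecaster pictured a four-centre exchange of two single bonds. It reasoned that such a ring offers poor orbital overlap, so that the barrier should be high even with mild thermodynamics. The forecaster thought that the lone pair on the imine nitrogen and the cyano carbon would help a little. It judged that neither new bond would be strongly driven, and that the two bonds to be broken should be ordinary single bonds of normal strength, a mistake in the case of N8-C4, which has partial double-bond character from conjugation of the N8 lone pair with the cyano group. The forecaster argued that the products should be roughly as stable as the reactants. From that it inferred that the transition state would be central. The two old bonds were expected to be stretched well beyond their normal lengths but not yet severed. For the barrier it guessed a value that it thought typical of four-centre exchanges between single bonds to heteroatoms.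

Now to the optimised structures, bond by bond, and we take the old bonds to begin with. Where does the bond in partner A start? The reactant minimum has C2-N6 measuring 1.40 Å at the reactant end of the path. The saddle point has C2-N6 measuring 1.66 Å at the transition state. On this distance, the forecast of 1.95 Å for C2-N6 is 0.29 Å longer than the calculated value.

And the bond in partner B? Here you find N8-C4 measuring 1.34 Å at the reactant end of the path. Go on to the top of the path, and the calculation shows N8-C4 measuring 1.62 Å at the transition state. The forecast of 1.90 Å for N8-C4 is 0.28 Å longer than the calculated value.

The new bonds come next. As for their lengths, N8-C2 at the transition state, 1.66 Å, is longer than C4-N6, 1.46 Å. Is this point a true saddle? The frequency analysis yields a single imaginary frequency of 581i cm-1.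

How far has each bond come? A word on terms: by bond order is meant the Wiberg bond order in the IAO basis, by charge the IAO charge, at B3LYP-D3(BJ)/def2-SVP. Of the new bonds, N8-C2 has covered 57% of the way to its product bond order at the transition state, and C4-N6 has covered 72% of the way to its product bond order. Of the old ones, C2-N6 has covered 40% of the way to its product bond order, and N8-C4 has covered 46% of the way to its product bond order. Over the whole ring, on average the four forming and breaking bonds stand at 54% of their change in bond order. Regarding the place of the saddle point on the path: the blind forecast that the transition state would be central holds: this is a central transition state.

That leaves the energies, and you need the convention for them: the level is M06-2X/def2-TZVP//B3LYP-D3(BJ)/def2-SVP in the gas phase and the energies are given in electronic energy, unless something else is named; a barrier is counted from the complex of the two partners. Between the two ends the calculation finds a -0.7 kcal/mol reaction energy in electronic energy between the minima at the two ends of the path at M06-2X/def2-TZVP//B3LYP-D3(BJ)/def2-SVP in the gas phase. How high is the climb? The computed profile has a 76.6 kcal/mol barrier in electronic energy above the complex of the two partners at M06-2X/def2-TZVP//B3LYP-D3(BJ)/def2-SVP in the gas phase. For the height, the blind forecast of 45.0 kcal/mol for the barrier in electronic energy above the complex of the two partners at M06-2X/def2-TZVP//B3LYP-D3(BJ)/def2-SVP in the gas phase lies 31.6 kcal/mol under the calculated value.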